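Which bonds change in `[CH:9]#[N+:8][NH-:5].CC(C)/[CH:2]=[CH:3]/C>>CC(C)[C@@H:2]1[CH:9]=[N:8][NH:5][C@H:3]1C`, and what sits at the reacting atoms? On the alkene, C2 bears an isopropyl group and one hydrogen, and C3 bears a methyl group and one hydrogen, the two groups trans across the double bond. In the other molecule, C9 bears one hydrogen and is triply bonded to N8, which carries the formal positive charge and is joined to N5, which bears one hydrogen and the formal negative charge. As drawn, from left to right, this step is a 1,3-dipolar cycloaddition of a nitrile imine to an alkene. Two bonds form, C9-C2 and N5-C3. C2-C3 drops to a single bond, and C9-N8, triple in the reactant, is double in the product. The product is a five-membered ring of C2, C9, N8, N5 and C3, with C2 and C3 as its two drawn stereocentres, and it carries no formal charge. Barriers are heights above the separated molecules; one level serves throughout, B3LYP-D3(BJ)/def2-SVP, and the energies are electronic; no structure was relaxed in a solvent model: each such model acts on the gas-phase geometries as they are. This step's barrier is 6.2 kcal/mol in the gas phase and 8.7 kcal/mol in a conductor-like polarizable continuum model of acetonitrile: the change of medium shifts the barrier by +2.5 kcal/mol. Among the steps counted for the class, 217 in all, the same change of medium shifts the barrier by +2.2 kcal/mol in the median, and by +1.4 kcal/mol to +3.0 kcal/mol in eight of ten; this step, itself counted, lies within that span. If a further step of this class is in question, the barrier in the gas phase plus 2.2 kcal/mol serves as the estimate of the one in the conductor-like model of acetonitrile, plus or minus 0.8 kcal/mol, the span's greatest distance from the median; the margin speaks of the shift alone and leaves open whether the continuum model is right. With this step's own numbers the rule reads 6.2 kcal/mol plus 2.2 kcal/mol, or 8.4 kcal/mol, and the calculation in the conductor-like model of acetonitrile has 8.7 kcal/mol, a distance of 0.3 kcal/mol, inside the margin; without the 2.2 kcal/mol of the rule the gap is 2.5 kcal/mol.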